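Which bonds change in `C[Si:1](C)(C)[C@@H:8]1[CH:4]=[CH:6][CH:3]=[C:2]1Cl>>C[Si:1](C)(C)[C@:2]1(Cl)[CH:8]=[CH:4][CH:6]=[CH:3]1`, and how high is the barrier to that change?

The trimethylsilyl group sits on C8, a ring carbon that also carries one hydrogen. The chlorine sits on C2, the ring neighbour of C8, and C2 is an alkene carbon in the reactant. The other neighbour of C8 is C4, and C4, C6 and C3 each carry one hydrogen. Read around the ring, the atoms run C8, C4, C6, C3, C2 and back to C8, so the ring has five carbons. The reactant is a cyclopentadiene: C8 is its one saturated ring carbon, and the two double bonds are drawn between C2 and C3 and between C4 and C6.

Now the product side. There C2 carries both the silicon and the chlorine, and C8 keeps its hydrogen. The chlorine stays on C2 throughout, and the group that changes its place is the trimethylsilyl group, which passes from C8 to the adjacent ring carbon. Si1-C8 breaks and Si1-C2 forms in the same step. C2 has to give up its double bond to take the silicon, so C2-C3 drops to a single bond. C8 loses the silicon and becomes an alkene carbon, so C8-C4 rises to a double bond. C3-C6 rises to a double bond and C6-C4 drops to a single bond. The ring bond between C2 and C8 is drawn single on both sides, and the product is again a cyclopentadiene, now with C2 as its saturated ring carbon.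

No structure was relaxed in a solvent: each number there rests on single points at the gas-phase geometries and is set against the gas phase; energies are electronic, at B3LYP-D3(BJ)/def2-SVP, the barrier counted from the minimum at the reactant end of the path; 0.5 kcal/mol or less counts as about the same. For this shift of the silyl group, the calculation finds a barrier of 19.0 kcal/mol in the gas phase. In acetonitrile the conductor-like model lowers the barrier by 0.2 kcal/mol and SMD lowers it by 0.2 kcal/mol: both count as about the same as in the gas phase. In toluene the conductor-like model lowers the barrier by 0.1 kcal/mol and SMD leaves it unchanged to the tenth of a kcal/mol: both count as about the same as in the gas phase. In the conductor-like model the barrier comes out about the same in acetonitrile and in toluene: 0.1 kcal/mol apart. By charge is meant the IAO charge. The labelled atoms are Si1 and the ring carbons C2, C3, C4, C6 and C8: at them Si1-C8 breaks, Si1-C2 forms, C8-C4 and C3-C6 rise to double bonds, and C2-C3 and C6-C4 drop to single bonds. At the transition state the labelled atoms bear about as much charge, signs aside, as at the reactant end of the path. Of every 100 steps computed alike whose labelled atoms bear about as much charge, signs aside, at the transition state, acetonitrile in the conductor-like model lowers the barrier in 48, leaves it about the same in 35 and raises it in 17: this step is one of the 35 with about the same barrier; in SMD acetonitrile leaves this step's barrier about the same.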